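Take a look at this reaction with me: `C1([C@H](/C=C/C(C)=C/[CH:4]=[CH:3]/C(=O)C)C(C)(C[C@@H](O)C=1)C)C.[CH:6]1=[CH:1]C[CH:7]=[CH:5]1.c1cccc(Nc2c(c(=O)c2=O)Nc2ccccc2)c1>>[CH:6]1=[CH:5][C@H:7]2C[C@@H:1]1[C@@H:4](/C=C(/C=C/[C@@H]1C(C[C@H](C=C1C)O)(C)C)C)[C@@H:3]2C(=O)C.O=c1c(=O)c(Nc2ccccc2)c1Nc1ccccc1`. What sits on the reacting atoms? C3 carries the carbonyl group with its methyl. C4 carries an unsaturated chain, and right next to C4 stands another carbon-carbon double bond. That chain has a methyl branch and bears a six-membered ring with a hydroxyl group. Now the cyclopentadiene: C1 and C7 each sit next to the ring's methylene group, and C6 and C5 lie between them. What about the diphenylsquaramide? It has a four-membered ring with two carbonyl groups and two phenylamino groups, and you find it drawn identically on both sides of the arrow.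

As drawn, the step is a Diels-Alder reaction of an unsaturated carbonyl compound with a squaramide beside it.

Which bonds have to change? C4-C1 and C3-C7 form. C3-C4 becomes a single bond, and so do C1-C6 and C5-C7. C6-C5 becomes a double bond. In the product, the methylene group bridges C1 and C7.

That leaves you with some open questions. Do the new bonds have equal lengths at the saddle point? How far have the drawn double bonds changed there? How high is that saddle point, and where does the product lie? The source of both geometries and energies is a neural network potential named OrbMol v2. The potential imitates ωB97M-V with def2-TZVPD. A small network trained on related steps at the potential's target DFT level corrected both geometries and energies.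

Take the lengths. Which new bond is the longer one at the transition state? In the calculation, C3-C7 in the transition structure, 2.40 Å, is longer than C4-C1, 2.07 Å. The product side has C4-C1 measuring 1.57 Å at the end of the path and a C3-C7 distance of 1.58 Å in the path's last minimum.

Now for a second kind of number: the Wiberg bond orders were computed with GFN2-xTB. What do the new bonds show? The saddle point has a C4-C1 bond order of 0.36 at the transition state and a C3-C7 bond order of 0.21. And the alkene of the substrate? Its bond carries a C3-C4 bond order of 1.37. Within the cyclopentadiene, the two drawn double bonds show a C1-C6 bond order of 1.43 and a C5-C7 bond order of 1.52. The bond between them, drawn single in the reactant, has a C6-C5 bond order of 1.38.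

Now the energy: gas-phase electronic energy is meant, measured from the minimum on the reactant side; at the reactant end the molecules lie together as one complex.

How high is the saddle point? The calculation finds a barrier that comes to 19.0 kcal/mol. And the step as a whole? It comes with a reaction energy of -16.0 kcal/mol between the minima at either end, the products staying together as one complex. The start is one located arrangement of the partners, in one conformer, which need not be the lowest. A hydrogen bond that is not drawn joins a hydrogen on nitrogen of the diphenylsquaramide to a carbonyl oxygen (two bonds from C3) at all three points. Not drawn is a hydrogen bond at all three points, from another hydrogen on nitrogen of the diphenylsquaramide to a carbonyl oxygen (two bonds from C3). The carbonyl group on the alkene lies away from the diene (exo), and the other approach is not told here.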